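Which bonds have to be made and broken when this sulfide meets this peracid, `CC(C)CC[S:3]C.C[C:6](=[O:9])[O:4][OH:2]>>CC(C)CC[S@@:3](C)=[O:2].C[C:6]([OH:9])=[O:4]`, and what is the barrier of the step?

The step drawn here, read from left to right, is an oxidation of a sulfide or thiophene at sulfur by a peracid.

Two bonds have to be made, S3-O2 and H2-O9, and two have to be broken, O2-H2 and O2-O4. Let us see where these atoms sit. The sulfide `C[S:3]CCC(C)C` holds S3 between two carbon groups: a methyl group on one side, and on the other a chain of two methylene units that ends in a carbon bearing two methyl groups. S3 has two single bonds as drawn and carries no oxygen. The peracid `C[C:6](=[O:9])[O:4][OH:2]` is peracetic acid. Its reacting atoms are strung out in a line: H2 on O2, O2 on O4, and O4 on C6, while C6 also carries a methyl group and the doubly bonded O9. O2 is the outer oxygen of the peroxide unit, bonded to O4 and H2 alone.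

Now the changes. O2-O4 breaks and S3-O2 forms, and this hands O2 from the peracid to sulfur. O2-H2 breaks and H2-O9 forms, and this places H2 on the oxygen that was the carbonyl oxygen. C6-O9 drops to a single bond, and O4-C6 rises to a double bond. The methyl group on C6 and both carbon groups on S3 appear among none of the changes. The new molecules are the sulfoxide `CC(C)CC[S@@:3](C)=[O:2]`, drawn with a double bond from S3 to O2 and one defined configuration at sulfur, and acetic acid `CC(=O)O`.

Gas phase, electronic energies, barriers from the separated molecules; the geometries come from B3LYP-D3(BJ)/def2-SVP. -3.3 kcal/mol: by so much this step's barrier moves from M06-2X/def2-TZVP, 18.8 kcal/mol, to ωB97M-V/def2-TZVP, 15.5 kcal/mol. The class's own record, 56 steps computed alike: a median move of -3.1 kcal/mol, eight of ten from -3.6 kcal/mol to -2.9 kcal/mol: this step lies inside that span. What to allow for on a next step of this class computed alike: 0.5 kcal/mol around the barrier at M06-2X/def2-TZVP with the class's median added, as in eight of ten or more of these steps. For this step too the sum came within the allowance: 15.7 kcal/mol, 0.2 kcal/mol from its barrier at ωB97M-V/def2-TZVP.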